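Which atoms take part in this step, and what sits on them and beside them?

In the step as drawn, `Fc1c(F)c(F)c([C:8]2=[CH:9][CH2:5][CH:10]=[CH:11][CH2:4]2)c(F)c1F>>Fc1c(F)c(F)c(-[c:8]2[cH:9][cH:5][cH:10][cH:11][cH:4]2)c(F)c1F.[H][H]`, a pentafluorophenyl group sits on C8 of a six-membered carbon ring, and C8 is bonded to C4, one of the two reacting carbons. The step drawn here, read from left to right, is a loss of dihydrogen from a cyclohexa-1,4-diene to an arene.

The reactant is that cyclohexa-1,4-diene, with the pentafluorophenyl group as the one substituent on its ring. The group carries fluorine on each of its five ring carbons other than the one bonded to C8. The diene ring runs from C8 through C9, C5, C10, C11 and C4 and closes back to C8. C4 and C5 are its two methylene carbons: C4 carries H4 and a second hydrogen, and C5 carries H5 and a second hydrogen. C5 has C9 and C10 as neighbours, each with one hydrogen, and C4 has C11, also with one hydrogen, as its other neighbour. C8 carries no hydrogen.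

The product side holds two molecules. One is dihydrogen, in which the new bond H5-H4 joins the two hydrogen atoms. The other is a benzene ring with the pentafluorophenyl group on C8, in which C4 and C5 each bear one hydrogen. The bonds H5-C5 and C4-H4 break. C5-C9, C5-C10, C8-C4 and C4-C11, drawn single in the diene, gain double-bond character. C9-C8 and C11-C10 are drawn double in the diene and stand as bonds of the benzene ring in the product.

A reaction energy is the difference between the separate, relaxed molecules of the two sides; electronic energies in the gas phase are used throughout; one set of geometries, optimised at B3LYP-D3(BJ)/def2-SVP, serves both levels. The reaction energy of this step is -2.5 kcal/mol at B3LYP/def2-SVP, -1.3 kcal/mol at B3LYP-D3(BJ)/def2-SVP: a shift of +1.2 kcal/mol. For this class (117 counted steps), the shift has its median at +1.3 kcal/mol; +1.2 kcal/mol to +1.9 kcal/mol holds eight of ten; among those counted, this step lies at the lower end of that span. On a further step of the class, add 1.3 kcal/mol to its reaction energy at B3LYP/def2-SVP to estimate the one at B3LYP-D3(BJ)/def2-SVP; the margin is 0.6 kcal/mol (how far the span above reaches from its median); the margin tells how well the one level can stand in for the other in this class, not how accurate either is. For this step the rule yields -2.5 kcal/mol plus 1.3 kcal/mol, that is -1.2 kcal/mol; the value computed at B3LYP-D3(BJ)/def2-SVP is -1.3 kcal/mol, a gap of 0.1 kcal/mol, inside the margin.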